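The bonds to be made and broken can be read from the drawn reaction, `Fc1ccc([C:4]#[N+:8][S-:5])cc1.CC(C)(C)[C:6]#[CH:7]>>CC(C)(C)[c:6]1[s:5][n:8][c:4](-c2ccc(F)cc2)[cH:7]1`. C4-C7 forms and S5-C6 forms, and no bond breaks outright; C4-N8 and C7-C6 are each drawn triple on the left and stand as ring bonds on the right. The partner `Fc1ccc([C:4]#[N+:8][S-:5])cc1` is a nitrile sulfide: a chain of three atoms, C4, N8 and S5, with a para-fluorophenyl ring on C4, a formal positive charge on N8 and a formal negative charge on S5. The partner `[CH:7]#[C:6]C(C)(C)C` is a terminal alkyne, whose two carbons are C6, which carries the tert-butyl group, and C7, which carries the hydrogen. The ends of the chain are C4 and S5, and the alkyne offers C6 and C7, so each end of the chain has a carbon to bond to. Of the two possible orientations, the drawn one places the tert-butyl group on the carbon bound to sulfur. The product `CC(C)(C)c1cc(-c2ccc(F)cc2)ns1` is an isothiazole, a five-membered ring of three carbons, one nitrogen and one sulfur. The sulfur-nitrogen link of the reactant stays in place as a ring bond, and the nitrogen is now flanked by sulfur and by the carbon bearing the aryl ring. The hydrogen stands on the ring carbon between the two substituted carbons. The formal charges of the reactant are absent from the product, which is neutral at every atom as drawn. Both new bonds belong to one step. How high does the saddle point of this step lie?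

Each number in a solvent rests on single points at the gas-phase geometries, in electronic energy at B3LYP-D3(BJ)/def2-SVP, and is set against the gas phase; the barrier is counted from the complex of the two partners; up to 0.5 kcal/mol counts as about the same. For this step the calculation gives a barrier of 14.1 kcal/mol in the gas phase. The fluorine stands on the ring carbon para to the one bound to C4. The conductor-like model raises the barrier by 1.3 kcal/mol in acetonitrile and raises it by 0.6 kcal/mol in toluene. SMD raises the barrier by 1.3 kcal/mol in acetonitrile and raises it by 0.9 kcal/mol in toluene. The tert-butyl group is bound to C6 through its quaternary carbon. The conductor-like model and SMD lie within 0.5 kcal/mol of each other in the barrier, for each solvent. By charge is meant the IAO charge. The labelled atoms are, as drawn, C4, N8 and S5 of the nitrile sulfide and C6 and C7 of the alkyne; C4-C7 and S5-C6 form at them, and C4-N8 and C7-C6 go from triple bonds to ring bonds. Signs aside, the labelled atoms bear about as much charge at the transition state as at the reactant end of the path. In every 100 steps computed alike whose labelled atoms bear about as much charge, signs aside, at the transition state, acetonitrile in the conductor-like model lowers the barrier in 46, raises it in 18 and leaves it about the same in 36: this step belongs to the 18 with the higher barrier; in SMD acetonitrile raises this step's barrier.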